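`C[C:1]1(C)[CH2:4][N:5](c2ccc(C#N)cc2)[C:7]1=O`

Start with what the drawing alone allows. C1 carries two methyl groups, C4 is a methylene, N5 carries a phenyl ring with a cyano group para to the nitrogen, and C7 is a carbonyl carbon. The atoms C1, C4, N5 and C7 make up one ring of four atoms. The step as drawn is `C[C:1]1(C)[CH2:4][N:5](c2ccc(C#N)cc2)[C:7]1=O>>C[C:1](C)=[CH2:4].N#Cc1ccc([N:5]=[C:7]=O)cc1`. The step drawn here, read from left to right, is a [2+2] cycloreversion of a beta-lactam to an alkene and an isocyanate. What has to change? C1-C7 breaks and C4-N5 breaks, so two bonds are lost. C1-C4 rises to a double bond, and N5-C7 rises to a double bond. The two methyl groups stay on C1, and the cyano group stays on its ring.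

A sceptic now wants to know what any single barrier for this step is worth. How high does the saddle point stand? Where do the separate products lie? And how far do those two answers differ from one level to another?

The saddle point and the minima on both sides were optimised once, at B3LYP-D3(BJ)/def2-SVP, and every other level here is a single point on those geometries. Unless the sentence names something else, read every energy as electronic energy at B3LYP-D3(BJ)/def2-SVP in the gas phase and every barrier as measured from the reactant at its lowest located minimum. What does the geometry's own level say? The calculation finds a barrier that comes to 56.9 kcal/mol above the reactant at its lowest located minimum, in electronic energy at B3LYP-D3(BJ)/def2-SVP in the gas phase. For the overall change it finds a 20.4 kcal/mol reaction energy between the separate, relaxed molecules of the two sides, in electronic energy at B3LYP-D3(BJ)/def2-SVP in the gas phase.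

What happens to these figures when the basis set alone is changed? Take B3LYP-D3(BJ)/6-31G(d) first. On those geometries the calculation yields a barrier that comes to 54.6 kcal/mol above the reactant at its lowest located minimum, in electronic energy at B3LYP-D3(BJ)/6-31G(d)//B3LYP-D3(BJ)/def2-SVP in the gas phase. And the reaction energy? Beside that barrier stands a 20.6 kcal/mol reaction energy between the separate, relaxed molecules of the two sides, in electronic energy at B3LYP-D3(BJ)/6-31G(d)//B3LYP-D3(BJ)/def2-SVP in the gas phase. From B3LYP-D3(BJ)/def2-SVP to B3LYP-D3(BJ)/6-31G(d)//B3LYP-D3(BJ)/def2-SVP the barrier, counted from the reactant at its lowest located minimum, falls by 2.3 kcal/mol; both barriers are in electronic energy in the gas phase.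

One basis set is a thin test, so a second one comes next, B3LYP-D3(BJ)/def2-TZVP. On the same geometries the calculation brings a barrier that comes to 52.6 kcal/mol above the reactant at its lowest located minimum, in electronic energy at B3LYP-D3(BJ)/def2-TZVP//B3LYP-D3(BJ)/def2-SVP in the gas phase. The overall change now reads as a 13.4 kcal/mol reaction energy between the separate, relaxed molecules of the two sides, in electronic energy at B3LYP-D3(BJ)/def2-TZVP//B3LYP-D3(BJ)/def2-SVP in the gas phase. From B3LYP-D3(BJ)/def2-SVP to B3LYP-D3(BJ)/def2-TZVP//B3LYP-D3(BJ)/def2-SVP the barrier, counted from the reactant at its lowest located minimum, falls by 4.3 kcal/mol; both barriers are in electronic energy in the gas phase.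

What if the functional is exchanged? The basis set differs in some of these levels too, and that has to be kept in view. With M06-2X/6-311+G(d,p) the saddle point stands at a barrier that comes to 59.5 kcal/mol above the reactant at its lowest located minimum, in electronic energy at M06-2X/6-311+G(d,p)//B3LYP-D3(BJ)/def2-SVP in the gas phase. The two sides are separated by a 20.3 kcal/mol reaction energy between the separate, relaxed molecules of the two sides, in electronic energy at M06-2X/6-311+G(d,p)//B3LYP-D3(BJ)/def2-SVP in the gas phase. From B3LYP-D3(BJ)/def2-SVP to M06-2X/6-311+G(d,p)//B3LYP-D3(BJ)/def2-SVP the barrier, counted from the reactant at its lowest located minimum, rises by 2.6 kcal/mol; both barriers are in electronic energy in the gas phase.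

Next on the same geometries is ωB97M-V/def2-TZVP. The answer for the saddle point is a barrier that comes to 59.7 kcal/mol above the reactant at its lowest located minimum, in electronic energy at ωB97M-V/def2-TZVP//B3LYP-D3(BJ)/def2-SVP in the gas phase. For the products the calculation returns a 20.4 kcal/mol reaction energy between the separate, relaxed molecules of the two sides, in electronic energy at ωB97M-V/def2-TZVP//B3LYP-D3(BJ)/def2-SVP in the gas phase. From B3LYP-D3(BJ)/def2-SVP to ωB97M-V/def2-TZVP//B3LYP-D3(BJ)/def2-SVP the barrier, counted from the reactant at its lowest located minimum, rises by 2.8 kcal/mol; both barriers are in electronic energy in the gas phase.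

One level remains to be asked, ωB97X-D/def2-SVP. On those geometries the answer comes out as a barrier that comes to 66.2 kcal/mol above the reactant at its lowest located minimum, in electronic energy at ωB97X-D/def2-SVP//B3LYP-D3(BJ)/def2-SVP in the gas phase. The products stand at a 27.0 kcal/mol reaction energy between the separate, relaxed molecules of the two sides, in electronic energy at ωB97X-D/def2-SVP//B3LYP-D3(BJ)/def2-SVP in the gas phase. From B3LYP-D3(BJ)/def2-SVP to ωB97X-D/def2-SVP//B3LYP-D3(BJ)/def2-SVP the barrier, counted from the reactant at its lowest located minimum, rises by 9.3 kcal/mol; both barriers are in electronic energy in the gas phase.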